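The question is which bonds change in the step `Clc1ccc([C:5]2=[CH:2][C@H:8]3O[C@@H:1]2[CH:9]=[CH:3]3)cc1>>Clc1ccc([C:5]#[CH:2])cc1.o1[cH:8][cH:3][cH:9][cH:1]1`, and what stands at its reacting atoms. The reactant `Clc1ccc([C:5]2=[CH:2][C@@H:8]3[CH:3]=[CH:9][C@H:1]2O3)cc1` carries a para-chlorophenyl group on C5 and one hydrogen on C2, the two ends of the double bond C5-C2. Next to these two carbons stand the ring-junction carbons C1 and C8: C1 is bonded to C5, C8 to C2, and each bears one hydrogen and the bridging oxygen. The step drawn here, read from left to right, is a retro-Diels-Alder loss of an alkyne from a 7-oxanorbornadiene to a furan. The remaining bridge is the double bond C3-C9, with one hydrogen on each carbon, C3 bonded to C8 and C9 bonded to C1. Two bonds break, C8-C2 and C1-C5, and each is a single bond between carbons. These two bonds are all that ties the unit C5-C2 to the rest of the reactant. No pair of atoms apart in the reactant becomes bonded in the products. C5-C2 rises to a triple bond in the alkyne `C#Cc1ccc(Cl)cc1`. In the furan `[cH:9]1[cH:3][cH:8]o[cH:1]1`, C8-C3 and C9-C1 each rise to a double bond, and C3-C9 drops to a single bond. That furan is a five-membered ring of one oxygen and four carbons, with one hydrogen on each carbon. The energies are electronic, in the gas phase; a reaction energy is the difference between the separate, relaxed molecules of the two sides; the geometries come from B3LYP-D3(BJ)/def2-SVP and stay the same at both levels. This step's reaction energy reads 4.7 kcal/mol at B3LYP/def2-SVP and 12.2 kcal/mol at B3LYP-D3(BJ)/def2-SVP, a shift of +7.5 kcal/mol. Over 242 counted steps of this class, the shift has a median of +7.0 kcal/mol, eight of ten from +5.5 kcal/mol to +10.2 kcal/mol; this step, one of those counted, lies inside that span. With a further step of this class in hand, its reaction energy at B3LYP/def2-SVP plus 7.0 kcal/mol stands for the one at B3LYP-D3(BJ)/def2-SVP, with a margin of 3.2 kcal/mol (how far the span above reaches from its median); such a margin covers the move from one level to the other and says nothing of the error left at the second. On this step: 4.7 kcal/mol plus 7.0 kcal/mol gives 11.7 kcal/mol, where B3LYP-D3(BJ)/def2-SVP gives 12.2 kcal/mol, 0.5 kcal/mol away, inside the margin.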